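The reactant `O=[C:3]1[CH2:1]/[C:8](=C\OC(F)(F)F)[O:4]1` is a four-membered lactone ring. Going round it, the carbonyl carbon C3 is joined to the methylene carbon C1, C1 to C8, C8 to the ring oxygen O4, and O4 back to C3. C3 carries the carbonyl oxygen outside the ring. C8 carries an exocyclic double bond to a carbon that bears the trifluoromethoxy group.

What must happen to this ring? The products are `O=[C:3]=[O:4]` and `[CH2:1]=[C:8]=COC(F)(F)F`. C1-C3 breaks and O4-C8 breaks. C3 and O4 leave as carbon dioxide, while C1-C8 rises to a double bond and C3-O4 rises to a double bond. C8 becomes the middle carbon of an allene and C1 its methylene end.

What would one expect from the structures alone? The forecaster reasoned that the two cleavages should be unequal. It reasoned that stretching the ring carbon-oxygen bond would put positive character on C8, which it mistakenly thought the neighbouring enol ether could spread out; in fact the emptying orbital on C8 lies in the ring plane, at right angles to the enol ether's pi system. The forecaster thought that the oxygen lone pair of the trifluoromethoxy group would still donate despite the inductive pull of the fluorines. O4-C8 was therefore expected to change before C1-C3. The forecaster pictured a single event over one saddle, and it expected no intermediate and no second stage. The transition state was expected to be central. For the height, the forecaster argued that breaking two sigma bonds should be costly, but it thought that the alkylidene group and the enol ether would ease the cost.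

Two conventions come before the numbers. For the energies, unless something else is named, an energy here is an electronic energy at B3LYP-D3(BJ)/def2-SVP in the gas phase, and a barrier is counted from the minimum at the reactant end of the path. For the bonds, by bond order is meant the Wiberg bond order in the IAO basis.

Where do the two ring bonds stand at the start of the stretch? In the calculation, 1% into the stretch of the path in which the bonds change, the electronic energy at B3LYP-D3(BJ)/def2-SVP in the gas phase stands at 8.1 kcal/mol above the minimum at the reactant end of the path; C1-C3 is 1.54 Å long (bond order 0.92), O4-C8 is 1.54 Å long (0.89).

The thing to watch next is the same pair of bonds at the middle of the stretch. There, 50% into that stretch the energy stands at 48.6 kcal/mol; C1-C3 is 1.79 Å long (bond order 0.63), O4-C8 is 1.99 Å long (0.42).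

Where does each bond reach its midpoint of change? On the computed path, O4-C8 is half changed at 46% of the stretch of the path in which the bonds change, and C1-C3 is half changed at 60% of that stretch. Concerning the sequence, the blind forecast that O4-C8 would change before C1-C3 along the path has the numbers leaning in its favour: they put O4-C8 ahead, though not by enough on every measure for a firm call.

Where does the top of the path lie? According to the calculation, the transition state comes at 60% of the stretch of the path in which the bonds change. The blind forecast that the transition state would be central does not hold: judged by how far the bond changes have come, the transition state is late.

Does anything interrupt the passage from ring to fragments? On the shape of the profile, the forecast that the path would run in one stage holds: the path runs in one stage.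

How high is the top? The path itself shows a barrier of 51.4 kcal/mol in electronic energy above the minimum at the reactant end of the path at B3LYP-D3(BJ)/def2-SVP in the gas phase. A single-point energy on the same geometries yields a barrier of 54.6 kcal/mol in electronic energy above the minimum at the reactant end of the path at ωB97M-V/def2-TZVP//B3LYP-D3(BJ)/def2-SVP in the gas phase. As to the height, the blind forecast of 35.0 kcal/mol for the barrier in electronic energy above the minimum at the reactant end of the path at B3LYP-D3(BJ)/def2-SVP in the gas phase was 16.4 kcal/mol too low.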